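Which bonds change in `C/[CH:5]=[CH:6]/O[CH:4]=[O:1]>>C[CH:5]1[O:1][CH:4]2O[CH:6]21`, and what margin belongs to the barrier of a step of this sort? As drawn, `C/[CH:5]=[CH:6]/O[CH:4]=[O:1]` is an ester of formic acid with a propenyl group on its single-bonded oxygen: C5 carries the methyl group and one hydrogen, C6 carries that ester oxygen and one hydrogen, and C4 carries one hydrogen, the same ester oxygen and the doubly bonded O1. The bonds that change in this step: a carbon-carbon bond forms, a carbon-oxygen bond forms, a carbon-carbon double bond becomes a single bond and a carbon-oxygen double bond becomes a single bond; the members of its class, steps that start from one molecule, drawn from a public data set and recomputed here, share this pattern. Of a structure only the changing bonds, and which of them have an atom in common, decide on membership; 9 non-hydrogen atoms is the largest member's size.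

The double bond C5-C6 and the double bond C4-O1 are linked through the ester oxygen, and the methyl group and the ester oxygen stand trans across C5-C6 as drawn. C4-C6 forms, joining the formyl carbon to the alkene carbon that bears the ester oxygen. C5-O1 forms, joining the carbonyl oxygen to the alkene carbon that bears the methyl group. C5-C6 drops to a single bond, and C4-O1 drops to a single bond. At the saddle point the reacting atoms form a ring of four atoms. The product `C[CH:5]1[O:1][CH:4]2O[CH:6]12` has two new rings that share the new bond C4-C6: one holds C4, O1, C5 and C6, the other C4, C6 and the ester oxygen. In it O1 bridges C4 and C5, and C4, C5 and C6 are each saturated carbons bearing one hydrogen.

One level throughout, B3LYP-D3(BJ)/def2-SVP, gas phase, geometries and harmonic frequencies included; in this class one molecule passes through the saddle point; each barrier is taken from the minimum at the reactant end of the path. At absolute zero the vibrations still hold energy, the zero-point energy; its change up to the saddle point corrects the electronic barrier. -2.5 kcal/mol: that is the correction of this step, whose barrier is 83.1 kcal/mol in electronic energy and 80.6 kcal/mol with zero-point energy. 107 of this class's steps give a median correction of -1.6 kcal/mol; their middle four fifths span -2.5 kcal/mol to -1.0 kcal/mol; the step told here lies at the lower end of that range. An estimate for a further step of the class: its electronic barrier with 1.6 kcal/mol taken off, give or take 0.9 kcal/mol; at least four counted steps in five bear that out. What the median correction gives here, 81.5 kcal/mol, misses the computed 80.6 kcal/mol by 0.9 kcal/mol: inside the margin.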